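Student: When a paper quotes a barrier for `[H]/N=[C:5](/[NH:9][OH:1])[CH2:6]N>>N=[C:5]=[N:9][CH2:6]N.[OH2:1]`, how far does that number depend on the level of theory?

Tutor: Begin with the bonds. O1-H9 forms and C6-N9 forms, while N9-H9, C6-C5 and N9-O1 break, and N9-C5 rises to a double bond. Read the drawing atom by atom and you can see what this amounts to. The methylene carbon C6 leaves C5 and ends up on N9, and N9 gives away O1 and H9, which depart as water, `O`. What remains is `N=[C:5]=[N:9][CH2:6]N`, in which C5 carries two double bonds, one to each nitrogen.

All of these changes belong to the same step, and a saddle point stands between the two minima. That saddle point and the minima on both sides were optimised at B3LYP-D3(BJ)/def2-SVP in gas phase. Every other level here is a single point on those geometries.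

How high is the saddle point? What is the reaction energy between the two ends of the path? And how far do these numbers differ from one level to the next?

Take the level of the geometries to start with. The level is B3LYP-D3(BJ)/def2-SVP in the gas phase and the energies are given in electronic energy, unless something else is named; a barrier is counted from the minimum at the reactant end of the path. For this step the calculation finds a 61.7 kcal/mol barrier in electronic energy above the minimum at the reactant end of the path at B3LYP-D3(BJ)/def2-SVP in the gas phase. The step as a whole comes with a reaction energy of -27.2 kcal/mol in electronic energy between the minima at the two ends of the path at B3LYP-D3(BJ)/def2-SVP in the gas phase.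

The next level keeps the basis set and leaves out the dispersion term. Here the step has a 61.4 kcal/mol barrier in electronic energy above the minimum at the reactant end of the path at B3LYP/def2-SVP//B3LYP-D3(BJ)/def2-SVP in the gas phase. Its two ends are separated by a reaction energy of -27.8 kcal/mol in electronic energy between the minima at the two ends of the path at B3LYP/def2-SVP//B3LYP-D3(BJ)/def2-SVP in the gas phase. As for the dispersion term itself, at B3LYP-D3(BJ)/def2-SVP, in electronic energy, the D3(BJ) dispersion term moves the barrier, counted from the minimum at the reactant end of the path, by 0.3 kcal/mol, which counts as about the same.

The last level changes both functional and basis set. Its single points give a 63.9 kcal/mol barrier in electronic energy above the minimum at the reactant end of the path at ωB97M-V/def2-TZVP//B3LYP-D3(BJ)/def2-SVP in the gas phase. For the step as a whole they give a reaction energy of -25.8 kcal/mol in electronic energy between the minima at the two ends of the path at ωB97M-V/def2-TZVP//B3LYP-D3(BJ)/def2-SVP in the gas phase. Set beside the level of the geometries, going from B3LYP-D3(BJ)/def2-SVP to ωB97M-V/def2-TZVP//B3LYP-D3(BJ)/def2-SVP, in electronic energy in the gas phase, raises the barrier, counted from the minimum at the reactant end of the path, by 2.2 kcal/mol.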